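Notes on one step. Groups on the reacting atoms, read straight off the drawing: `C[C:5](C)=[S+:6][O-:8].C[C:4]#[C:1]c1ccccc1F>>C[C:5]1(C)[S:6][O:8][C:1](c2ccccc2F)=[C:4]1C`.

C5 carries two methyl groups and is double-bonded to S6, and S6 carries O8. As drawn, S6 has a formal positive charge and O8 a formal negative one. C5, S6 and O8 make a three-atom chain with C5 and O8 as its ends.

The other partner is an alkyne. C4 carries a methyl group and C1 carries a phenyl ring, and that ring has a fluorine on the carbon next to the one bonded to C1. So each alkyne carbon has one substituent and the two differ: C1 is the aryl end, C4 the methyl end.

Now the product side. In the product C5 is bonded to C4 and O8 is bonded to C1, so the aryl end of the alkyne takes the oxygen and the methyl end takes the carbon of the chain. Walk round the product ring: C5, S6, O8, C1, C4, back to C5, five atoms in all. C5 keeps both methyl groups and is a saturated ring carbon, singly bonded to S6. C1 keeps its aryl group, C4 keeps its methyl group, and the two are joined by a double bond inside the ring. The product is drawn with no formal charges.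

So the bookkeeping is this. Two bonds form, C5-C4 and O8-C1. C5-S6 drops to a single bond and C4-C1 drops to a double bond. All of it belongs to one step, and at the transition state the reacting atoms form a ring of five atoms.

Each number in a solvent rests on single points at the gas-phase geometries, in electronic energy at B3LYP-D3(BJ)/def2-SVP, and is set against the gas phase; the barrier is counted from the complex of the two partners; up to 0.5 kcal/mol counts as about the same. For this step the calculation finds a barrier of 26.1 kcal/mol in the gas phase. Acetonitrile leaves the barrier unchanged to the tenth of a kcal/mol in the conductor-like model and lowers it by 0.2 kcal/mol in SMD: both count as about the same as in the gas phase. Toluene raises the barrier by 0.1 kcal/mol in the conductor-like model and raises it by 0.1 kcal/mol in SMD: both count as about the same as in the gas phase. Between the two solvents in the conductor-like model the barrier differs by 0.1 kcal/mol, which counts as about the same. The charges are IAO charges.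

The labelled atoms are the alkyne carbons C1 and C4 and the chain atoms C5, S6 and O8 of the other partner, and at them C5-C4 and O8-C1 form, C5-S6 drops to a single bond and C4-C1 drops to a double bond, with S6-O8 drawn as a single bond on both sides.

At the transition state the labelled atoms bear 0.35 e less charge, signs aside, than at the reactant end of the path. In every 100 steps computed alike whose labelled atoms bear over 0.10 e less charge, signs aside, at the transition state, acetonitrile in the conductor-like model lowers the barrier in 31, raises it in 34 and leaves it about the same in 35: this step belongs to the 35 with about the same barrier; in SMD acetonitrile leaves this step's barrier about the same. With the geometries unchanged, a better level, ωB97M-V/def2-TZVP, gives this step a gas-phase barrier of 33.3 kcal/mol.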